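How close does a forecast made from the structures alone come to the barrier and the bond lengths of this step?

Let us take that patiently. The forecaster could see the structures, the list of bonds that change and what was asked, but it could see no number of the calculation. Here is what it had in front of it: `CCOC(=O)C1CN(c2ccc(C)c(c2)C)C(C=1N(C1CCCCC1)[C:7]([O:2][C:3]([CH3:6])(C)C)=[O:4])=O>>O(C(C1CN(c2ccc(c(C)c2)C)C(C=1N([C:7]([OH:4])=[O:2])C1CCCCC1)=O)=O)CC.[CH2:6]=[C:3](C)C`. In kind, the step is a loss of isobutene from a tert-butyl carbamate.

Read the reactant with care. C7 carries O4 as its carbonyl oxygen, and O2 links C7 to C3, the central carbon of the tert-butyl group. C6 is one of the methyl carbons on C3, and H6 sits on C6. The nitrogen of the carbamate also carries a cyclohexyl group and a carbon of a five-membered lactam ring. Across the arrow, O4-H6 forms while O2-C3 and C6-H6 break. C7-O4 becomes single, and both C7-O2 and C3-C6 rise to double bonds.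

The forecaster reasoned that C3 should carry positive charge well, helped by its two remaining methyl groups. It expected O2-C3 to be heavily stretched at the transition state. Negative charge should then gather across O2, C7 and O4, and the forecaster argued that this would make O4 basic enough to pull off H6. It expected H6 to sit in mid-transfer and C6-H6 to be somewhat beyond a normal bond without being broken.

For the barrier, the forecaster reasoned that a nitrogen on an electron-poor unsaturated lactam carbon should compete less for donation into C7 than a simple amine nitrogen would. That should make the carbamate a somewhat better leaving group and should bring the barrier a modest step below that of a simple tert-butyl carbamate. The forecaster assumed that the cyclic transition state would lose little entropy, and it judged that the free-energy barrier should stay close to the enthalpic one.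

Now we can turn to the calculation. Coordinates and energies come from OrbMol v2, which is a neural network potential. The potential imitates ωB97M-V with def2-TZVPD. A small network trained on related steps at the potential's target DFT level corrected each electronic energy. Counting starts at the starting minimum, with gas-phase free energy (298 K and 1 atm, low modes after Grimme).

This step has a barrier that comes to 37.1 kcal/mol; the blind guess of 35.0 kcal/mol for the barrier turned out 2.1 kcal/mol too low. Next comes an energy of reaction of 9.0 kcal/mol between the path's two minima, the products staying together as one complex. The barrier comes from a single initial conformer.

Now look at the bonds themselves. GFN2-xTB yielded the Wiberg bond orders. Around C7 one finds C7-O4 with a bond order of 1.36 in the transition structure and C7-O2 with a bond order of 1.43, and the carbons of the alkene show C3-C6 with a bond order of 1.36.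

For the carbon-oxygen bond on C3, the optimised structures show an O2-C3 distance of 1.46 Å at the path's start and O2-C3 at 2.13 Å at the saddle. The guess of 2.40 Å for O2-C3 proved 0.27 Å too long.

On the receiving oxygen, the hydrogen appears as O4-H6 at 1.37 Å at the saddle and O4-H6 at 0.98 Å at the product end of the path. On the methyl carbon, the computed structures have C6-H6 measuring 1.09 Å at the start of the path and C6-H6 at 1.27 Å in the transition structure. The guess of 1.30 Å for C6-H6 lay 0.03 Å too long. The thermal terms were taken from the potential without the correction.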